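In `COC1C[N:3](C)[CH2:5]1>>CO[C@@H]1C[NH+:3](C)[CH-:5]1` a methyl group sits on N3, and C5, next to it in the ring, bears H5 and a second hydrogen. The steps of one class all share one pattern of changing bonds between the same elements; in this step a hydrogen-nitrogen bond forms and a carbon-hydrogen bond breaks; the members are steps that start from one molecule, taken from two public data sets and computed anew. The class takes in which changing bonds share an atom and leaves out all else in a structure; in size the members go up to 9 non-hydrogen atoms.

What is the reactant? It is an azetidine, a saturated four-membered ring of three carbons and one nitrogen. A methoxy group stands on the ring carbon next to C5, across the ring from N3. The remaining ring member is a methylene carbon, which links the methoxy-bearing carbon to N3. As drawn, N3 is uncharged and has three bonds, all to carbon.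

Which bonds change? H5 passes from C5 to the neighbouring N3: N3-H5 forms and C5-H5 breaks. H5 is the one atom that changes its partner.

What is new in the product? N3 now has four bonds, to the former H5, the methyl group and two ring carbons, and carries a formal positive charge. C5 now bears a single hydrogen and carries a formal negative charge. The two opposite charges stand on neighbouring ring atoms.

Counted from the minimum at the reactant end of the path: electronic energies, gas phase, geometries from B3LYP-D3(BJ)/def2-SVP throughout. This step's barrier is 76.6 kcal/mol at B3LYP/def2-SVP and 76.3 kcal/mol at B3LYP-D3(BJ)/def2-SVP: it moves by -0.3 kcal/mol. The class's own record, 223 steps computed alike: a median move of -0.2 kcal/mol, eight of ten from -0.6 kcal/mol to +0.2 kcal/mol: this step lies inside that span. The class's median move is small, -0.2 kcal/mol, so it is the allowance that counts; what carries over to a next step computed alike is the barrier at B3LYP/def2-SVP plus the class's median, with an allowance of 0.4 kcal/mol, as an estimate of the barrier at B3LYP-D3(BJ)/def2-SVP: the sum lay that near in eight of ten or more of the steps counted. On this step itself the barrier at B3LYP/def2-SVP lies 0.3 kcal/mol from the one at B3LYP-D3(BJ)/def2-SVP; the median added brings it to 76.4 kcal/mol, 0.1 kcal/mol away: within the allowance. This step is one of the 223 steps counted.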